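`O=[S@:9](C1CCCC1)[O:7][CH2:3][CH:8]=[CH2:2]`

On sulfur S9 sit a cyclopentyl ring, a doubly bonded oxygen and the singly bonded oxygen O7. O7 carries the methylene carbon C3, and C3 is bonded to C8, a carbon with one hydrogen that shares a double bond with the terminal methylene carbon C2. The reaction as drawn is `O=[S@:9](C1CCCC1)[O:7][CH2:3][CH:8]=[CH2:2]>>O=[S@@:9](C1CCCC1)([CH2:2][CH:8]=[CH2:3])=[O:7]`.

As drawn, from left to right, this step is a [2,3] rearrangement of an allyl sulfinate to an allyl sulfone.

Which bonds are made and lost? C2-S9 forms, joining the terminal methylene carbon to sulfur, and C3-O7 breaks.

What happens within the allyl group? C2-C8 drops to a single bond and C8-C3 rises to a double bond. In the product C3 is the terminal methylene carbon of the double bond, and C2 is the methylene carbon bonded to sulfur.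

What happens at sulfur? O7-S9 rises to a double bond. S9 has three neighbours in the reactant and four in the product: two doubly bonded oxygens, the cyclopentyl ring and C2.

What shape do the reacting atoms take at the saddle point? S9, O7, C3, C8 and C2 form a ring of five atoms.

Nothing was optimised in a solvent model: the gas-phase geometries are kept, and the energy in such a model is computed on them as they are; a barrier is counted from the reactant at its lowest located minimum; barriers are told in electronic energy, at B3LYP-D3(BJ)/def2-SVP.

This step has a barrier of 31.5 kcal/mol in a conductor-like polarizable continuum model of acetonitrile and one of 32.3 kcal/mol in the SMD (solvation model based on density) continuum model of acetonitrile, a shift of +0.8 kcal/mol with the change of model.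

With 96 steps of this class counted, the shifts centre on a median of +0.5 kcal/mol, with eight of ten inside +0.3 kcal/mol to +0.9 kcal/mol; this step belongs to those counted and lies within that span.

With a further step of the class in view, to get the barrier in the SMD model of acetonitrile, add 0.5 kcal/mol to the one in the conductor-like model of acetonitrile, plus or minus 0.4 kcal/mol, the span's greatest distance from the median; such a margin leaves each model's own error aside; with 0.4 kcal/mol of margin on 0.5 kcal/mol, eight cases of ten share the sign of the shift, while its size runs from +0.3 kcal/mol to +0.9 kcal/mol.

This step's barrier by the rule is 31.5 kcal/mol plus 0.5 kcal/mol, which is 32.0 kcal/mol, while the SMD model of acetonitrile gives 32.3 kcal/mol, and that leaves 0.3 kcal/mol, inside the margin; with nothing added the gap would be 0.8 kcal/mol.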